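`C[CH2:4][OH:3].COC[C:8](c1ccc(Br)cc1)=[O:7]`

Look at what sits on the reacting atoms. C4 carries a methyl group, the oxygen O3, the hydrogen H4 and one further hydrogen, and O3 carries H3. C8 is a carbonyl carbon, double-bonded to O7, with a methoxymethyl group on one side and a benzene ring bearing bromine on the other. Here is the reaction as drawn: `C[CH2:4][OH:3].COC[C:8](c1ccc(Br)cc1)=[O:7]>>C[CH:4]=[O:3].COC[C@H:8](c1ccc(Br)cc1)[OH:7]`.

The step drawn here, read from left to right, is an uncatalysed transfer of two hydrogens from an alcohol to a carbonyl group.

What has to change? Read it off the drawing. The H4-C4 bond breaks and the H4-C8 bond forms. The O3-H3 bond breaks and the H3-O7 bond forms. On the left partner C4-O3 gains double-bond character, and on the right partner C8-O7 drops to a single bond.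

What would you guess from the structures alone? The forecaster pictured both hydrogens moving in one event through a partly charge-separated geometry that no metal or base would organise. It thought that a hydride-like passage between two carbons would be intrinsically costly. The forecaster expected the substituents to shift the barrier only a little. And where should the step end? The forecaster reasoned that the conjugated ketone would be more stabilised than the acetaldehyde replacing it, and that a primary alcohol would be a poorer hydride donor than a secondary one. It concluded that the step should run uphill.

Now you need a convention for the numbers. The level is ωB97M-V/def2-TZVP//B3LYP-D3(BJ)/def2-SVP in the gas phase, the energies are given in electronic energy and a barrier is counted from the separated molecules, unless something else is named.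

How high is the climb, then? The calculation gives a barrier of 29.7 kcal/mol at ωB97M-V/def2-TZVP//B3LYP-D3(BJ)/def2-SVP in the gas phase, in electronic energy, above the separated molecules. The blind forecast of 46.0 kcal/mol for the barrier in electronic energy above the separated molecules at ωB97M-V/def2-TZVP//B3LYP-D3(BJ)/def2-SVP in the gas phase proved 16.3 kcal/mol too high.

What happens when you change the method and keep the geometries? Level after level on the same structures (the saddle point and the minima on both sides, from B3LYP-D3(BJ)/def2-SVP), the barrier in electronic energy above the separated molecules in the gas phase reads 21.6 kcal/mol at B3LYP-D3(BJ)/def2-SVP, 24.9 kcal/mol at B3LYP-D3(BJ)/6-31G(d), 23.1 kcal/mol at PBE0-D3(BJ)/def2-TZVP, 28.8 kcal/mol at ωB97X-D/def2-TZVP and 29.7 kcal/mol at ωB97M-V/def2-TZVP.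

Now measure each one against the level that supplied the geometry. Take the smaller basis with the same functional. In electronic energy in the gas phase, the change from B3LYP-D3(BJ)/def2-SVP to B3LYP-D3(BJ)/6-31G(d)//B3LYP-D3(BJ)/def2-SVP raises the barrier, counted from the separated molecules, by 3.3 kcal/mol. Next comes the second functional in the series. In electronic energy in the gas phase, the change from B3LYP-D3(BJ)/def2-SVP to PBE0-D3(BJ)/def2-TZVP//B3LYP-D3(BJ)/def2-SVP raises the barrier, counted from the separated molecules, by 1.5 kcal/mol. One more remains. In electronic energy in the gas phase, the change from B3LYP-D3(BJ)/def2-SVP to ωB97X-D/def2-TZVP//B3LYP-D3(BJ)/def2-SVP raises the barrier, counted from the separated molecules, by 7.2 kcal/mol.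

Where does the step lead? The path has a 2.9 kcal/mol reaction energy at ωB97M-V/def2-TZVP//B3LYP-D3(BJ)/def2-SVP in the gas phase, in electronic energy, between the minima at the two ends of the path. The geometry's own level gives a 5.3 kcal/mol reaction energy at B3LYP-D3(BJ)/def2-SVP in the gas phase, in electronic energy, between the minima at the two ends of the path. The separated molecules show a -0.3 kcal/mol reaction energy at ωB97M-V/def2-TZVP//B3LYP-D3(BJ)/def2-SVP in the gas phase, in electronic energy, between the separate, relaxed molecules of the two sides. The blind forecast of 6.0 kcal/mol for the reaction energy in electronic energy between the separate, relaxed molecules of the two sides at ωB97M-V/def2-TZVP//B3LYP-D3(BJ)/def2-SVP in the gas phase proved 6.3 kcal/mol too high.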